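Question: for the ring cleavage `C[CH:5]1[NH:9][C:7](=O)[NH:4]1>>[H]/[N:9]=[CH:5]\C.O=[C:7]=[NH:4]`, how high is the barrier, and how much does that number move when the level of theory is changed on the same set of optimised structures?

Answer. The reactant `C[CH:5]1[NH:9][C:7](=O)[NH:4]1` is a ring of four atoms: C5, N9, C7 and N4. C5 carries a methyl group and a hydrogen atom. C7 carries the carbonyl oxygen and sits between the two nitrogen atoms. N9 and N4 each bear a hydrogen atom, and each is bonded to both ring carbons. The products are the imine `[H]/[N:9]=[CH:5]\C` and `O=[C:7]=[NH:4]`, so the ring has to be cut at two opposite edges. C5-N4 breaks, and N9-C7 breaks. The two edges that remain hold the fragments: C5-N9 rises to a double bond in the imine, and N4-C7 rises to a double bond in the fragment that keeps the oxygen. No hydrogen atom changes its place, and the methyl group stays on C5. At the saddle point the reacting atoms form a ring of four atoms.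

Three things are open. How high is the climb to this saddle point? Where does the product end of the path lie against the reactant end? By how much do both numbers move from one level to the next?

A word on the convention comes before any energy: what follows is electronic energy at B3LYP-D3(BJ)/def2-SVP in the gas phase wherever nothing else is named, with each barrier counted from the minimum at the reactant end of the path. For the cleavage the calculation gives a barrier of 39.1 kcal/mol in electronic energy above the minimum at the reactant end of the path at B3LYP-D3(BJ)/def2-SVP in the gas phase. For the two ends of the path it gives a reaction energy of 12.6 kcal/mol in electronic energy between the minima at the two ends of the path at B3LYP-D3(BJ)/def2-SVP in the gas phase.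

The same functional with its dispersion term taken away comes next. The calculation gives a barrier of 39.2 kcal/mol in electronic energy above the minimum at the reactant end of the path at B3LYP/def2-SVP//B3LYP-D3(BJ)/def2-SVP in the gas phase, and at B3LYP-D3(BJ)/def2-SVP, in electronic energy, the D3(BJ) dispersion term moves the barrier, counted from the minimum at the reactant end of the path, by 0.1 kcal/mol, which counts as about the same. Between the two ends there is a reaction energy of 11.1 kcal/mol in electronic energy between the minima at the two ends of the path at B3LYP/def2-SVP//B3LYP-D3(BJ)/def2-SVP in the gas phase.

Now the functional and the basis set are both changed. The next single points give a barrier of 42.2 kcal/mol in electronic energy above the minimum at the reactant end of the path at M06-2X/def2-TZVP//B3LYP-D3(BJ)/def2-SVP in the gas phase. According to the calculation, going from B3LYP-D3(BJ)/def2-SVP to M06-2X/def2-TZVP//B3LYP-D3(BJ)/def2-SVP, in electronic energy in the gas phase, raises the barrier, counted from the minimum at the reactant end of the path, by 3.1 kcal/mol. The two ends are separated by a reaction energy of 11.1 kcal/mol in electronic energy between the minima at the two ends of the path at M06-2X/def2-TZVP//B3LYP-D3(BJ)/def2-SVP in the gas phase.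

The remaining functional uses that same basis set. Here the calculation gives a barrier of 41.2 kcal/mol in electronic energy above the minimum at the reactant end of the path at ωB97M-V/def2-TZVP//B3LYP-D3(BJ)/def2-SVP in the gas phase. Between the ends it gives a reaction energy of 11.8 kcal/mol in electronic energy between the minima at the two ends of the path at ωB97M-V/def2-TZVP//B3LYP-D3(BJ)/def2-SVP in the gas phase. As for the shift of the barrier, going from B3LYP-D3(BJ)/def2-SVP to ωB97M-V/def2-TZVP//B3LYP-D3(BJ)/def2-SVP, in electronic energy in the gas phase, raises the barrier, counted from the minimum at the reactant end of the path, by 2.1 kcal/mol.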